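`COC(=O)c1ccc([S@:6](=O)[O:5][CH2:9][C:4]#[C:3]C)cc1`

Start from the ring of five atoms where the bonds change, S6, O5, C9, C4 and C3, in the step as drawn: `COC(=O)c1ccc([S@:6](=O)[O:5][CH2:9][C:4]#[C:3]C)cc1>>COC(=O)c1ccc([S:6](=O)([C:3](C)=[C:4]=[CH2:9])=[O:5])cc1`. Left side: S6 holds the aryl ring, which carries the ester group opposite S6, plus a doubly bonded oxygen and O5. O5 is bonded to the methylene carbon C9, C9 to C4, and C4 is triple-bonded to C3, which bears the methyl group. Right side: C3 is bonded to S6 and still bears the methyl group, C3-C4 and C4-C9 are both drawn double, and S6 has two doubly bonded oxygens. So C3-S6 forms and C9-O5 breaks in the same step. C4-C9 rises to a double bond, O5-S6 rises to a double bond, and C3-C4 goes from triple to double.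

The step drawn here, read from left to right, is a [2,3] rearrangement of a propargyl sulfinate to an allenyl sulfone.

Note to self: one saddle point, several correct numbers for its barrier. How high does it lie? How far does that number move with functional and basis set on the same geometries? What does a continuum medium do to it? Where does the step end?

Fix the convention: unless something else is named, barriers are counted from the reactant at its lowest located minimum and given in electronic energy, in the gas phase, at ωB97M-V/def2-TZVP//B3LYP-D3(BJ)/def2-SVP. The climb to the saddle point comes out as a barrier of 32.4 kcal/mol in electronic energy above the reactant at its lowest located minimum at ωB97M-V/def2-TZVP//B3LYP-D3(BJ)/def2-SVP in the gas phase.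

Next, the same geometries at other levels. With the saddle point and the minima on both sides kept as optimised at B3LYP-D3(BJ)/def2-SVP, the barrier in electronic energy above the reactant at its lowest located minimum in the gas phase comes to 33.6 kcal/mol at B3LYP-D3(BJ)/def2-SVP, 30.5 kcal/mol at B3LYP-D3(BJ)/6-31G(d), 37.9 kcal/mol at M06-2X/6-31G(d), 38.5 kcal/mol at ωB97X-D/def2-SVP and 32.4 kcal/mol at ωB97M-V/def2-TZVP.

Now each shift against the geometry's own level, in turn. Keeping the functional and swapping the basis set, in electronic energy in the gas phase, the change from B3LYP-D3(BJ)/def2-SVP to B3LYP-D3(BJ)/6-31G(d)//B3LYP-D3(BJ)/def2-SVP lowers the barrier, counted from the reactant at its lowest located minimum, by 3.1 kcal/mol. Swapping functional and basis set at once, in electronic energy in the gas phase, the change from B3LYP-D3(BJ)/def2-SVP to M06-2X/6-31G(d)//B3LYP-D3(BJ)/def2-SVP raises the barrier, counted from the reactant at its lowest located minimum, by 4.3 kcal/mol. Keeping the basis set and swapping the functional, in electronic energy in the gas phase, the change from B3LYP-D3(BJ)/def2-SVP to ωB97X-D/def2-SVP//B3LYP-D3(BJ)/def2-SVP raises the barrier, counted from the reactant at its lowest located minimum, by 4.9 kcal/mol.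

Last, what do continuum media do to the barrier? In the acetonitrile pair, at B3LYP-D3(BJ)/def2-SVP, in electronic energy, a conductor-like polarizable continuum model of acetonitrile in place of the gas phase moves the barrier, counted from the reactant at its lowest located minimum, by 0.9 kcal/mol: the two values count as about the same, and at B3LYP-D3(BJ)/def2-SVP, in electronic energy, the SMD (solvation model based on density) continuum model of acetonitrile in place of the gas phase moves the barrier, counted from the reactant at its lowest located minimum, by 0.5 kcal/mol: the two values count as about the same. In the toluene pair, at B3LYP-D3(BJ)/def2-SVP, in electronic energy, a conductor-like polarizable continuum model of toluene in place of the gas phase moves the barrier, counted from the reactant at its lowest located minimum, by 0.5 kcal/mol: the two values count as about the same, and at B3LYP-D3(BJ)/def2-SVP, in electronic energy, the SMD (solvation model based on density) continuum model of toluene in place of the gas phase moves the barrier, counted from the reactant at its lowest located minimum, by 0.1 kcal/mol: the two values count as about the same.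

So where does the step lead? The path has a reaction energy of -0.4 kcal/mol in electronic energy between the minima at the two ends of the path at B3LYP-D3(BJ)/def2-SVP in the gas phase. The step has a reaction energy of -12.2 kcal/mol in electronic energy between the minima at the two ends of the path at ωB97M-V/def2-TZVP//B3LYP-D3(BJ)/def2-SVP in the gas phase.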